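`COC(=O)[C:2]#[N+:9][O-:7].COC(=O)[C:1]#[C:8]C(F)(F)F`

Which bonds change between which atoms in this step, and what sits at those atoms?

A methyl ester group sits on C2 of `COC(=O)[C:2]#[N+:9][O-:7]`; C2 is joined by a triple bond to N9, which bears a formal positive charge and carries O7, which bears a formal negative charge. The partner `COC(=O)[C:1]#[C:8]C(F)(F)F` has a methyl ester group on C1 and a trifluoromethyl group on C8, with C1 and C8 joined by a triple bond. Both ends of that triple bond carry a substituent, and the two substituents differ. The product as drawn is `COC(=O)[c:2]1[n:9][o:7][c:8](C(F)(F)F)[c:1]1C(=O)OC`.

As drawn, from left to right, this step is a 1,3-dipolar cycloaddition of a nitrile oxide to an alkyne.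

Two bonds form, C2-C1 and O7-C8. C2-C1 joins the two carbons that bear ester groups, and O7-C8 joins the oxygen of the nitrile oxide to the carbon with the trifluoromethyl group. The ring of the product runs C2, N9, O7, C8, C1 and back to C2. Written with localised bonds, that ring has C2-N9 and C1-C8 as its two double bonds: each of these drops to a double bond from the triple bond of its reactant. The formal charges on N9 and O7 are gone in the product, which is neutral at every atom as drawn.

A barrier is counted from the separated molecules; a solvent model enters by single points alone, on the geometries optimised in the gas phase; all barriers rest on electronic energies from B3LYP-D3(BJ)/def2-SVP. This step's barrier stands at 5.9 kcal/mol in the gas phase and at 6.7 kcal/mol in a conductor-like polarizable continuum model of toluene: a change of +0.8 kcal/mol. In the class as counted, 285 steps, the shifts centre on a median of +1.1 kcal/mol, with eight of ten inside +0.6 kcal/mol to +1.6 kcal/mol; this step is one of the counted; it lies within that span. As for a further step of this class, add 1.1 kcal/mol to its barrier in the gas phase to estimate the one in the conductor-like model of toluene; that estimate has a margin of 0.5 kcal/mol, the span's greatest distance from the median; the margin speaks of the shift alone and leaves open whether the continuum model is right. For the step at hand, 5.9 kcal/mol plus 1.1 kcal/mol gives 7.0 kcal/mol, beside 6.7 kcal/mol computed in the conductor-like model of toluene, a distance of 0.3 kcal/mol, inside the margin; with nothing added the gap would be 0.8 kcal/mol.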